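Question: which bonds are made and lost in the step `CC/[CH:5]=[CH:6]/[CH:7]=[CH2:1].CN(C)C(=O)[C:3]#[CH:9]>>CC[C@@H:5]1[CH:6]=[CH:7][CH2:1][CH:9]=[C:3]1C(=O)N(C)C`, and how does that step stand in its class? An ethyl group sits on C5, one end of the open-chain diene `CC/[CH:5]=[CH:6]/[CH:7]=[CH2:1]`, and a dimethylamide group, joined through its carbonyl carbon, sits on C3 of the terminal alkyne `CN(C)C(=O)[C:3]#[CH:9]`, whose other alkyne carbon, C9, bears a hydrogen. The other diene end, C1, is a methylene end. As drawn, from left to right, this step is a Diels-Alder reaction with an alkyne as the dienophile. Turning an acyl group about its bond to the alkyne carbon can give more than one saddle point, and only one of them is given here, so its barrier is not shown to be the lowest; a check of eight reactions of amide, aldehyde, trifluoromethyl ketone and diester alkynes (b3lyp-d3bj with def2-svp, up to five starts each) found two to four, the two lowest about the same in height on six, close on two. The product `CC[C@@H:5]1[CH:6]=[CH:7][CH2:1][CH:9]=[C:3]1C(=O)N(C)C` is a single molecule, a ring of six carbons with two carbon-carbon double bonds. Two bonds are new there: C1-C9 forms between the methylene end and the hydrogen-bearing alkyne carbon, and C5-C3 forms between the ethyl-bearing diene end and the amide-bearing alkyne carbon. No bond is gone outright. C1-C7 drops to a single bond, as does C6-C5, and C7-C6 rises to a double bond. C9-C3, drawn triple in the alkyne, is drawn double in the ring. C5 carries the ethyl group, a hydrogen, C6 and C3, and is drawn as the one stereocentre of the product. Electronic energies in the gas phase are used throughout; the two levels differ in how the energy is computed, not in the structures: the geometries are those of B3LYP-D3(BJ)/def2-SVP; a reaction energy is the difference between the separate, relaxed molecules of the two sides. At B3LYP/def2-SVP this step's reaction energy is -55.3 kcal/mol; at B3LYP-D3(BJ)/def2-SVP it is -65.9 kcal/mol: a shift of -10.6 kcal/mol. In this class, with 393 steps counted, the shift has its median at -9.3 kcal/mol; -11.8 kcal/mol to -7.0 kcal/mol holds eight of ten; among those counted, this step lies inside that span. For a further step of this class, the class's rule gives that step's reaction energy at B3LYP-D3(BJ)/def2-SVP as the one at B3LYP/def2-SVP less 9.3 kcal/mol, allowing 2.5 kcal/mol, as far as that span reaches from the median; the margin is on the shift between the two levels alone, not on how accurate either level is. On this step: -55.3 kcal/mol less 9.3 kcal/mol gives -64.6 kcal/mol; at B3LYP-D3(BJ)/def2-SVP the calculation gives -65.9 kcal/mol, 1.3 kcal/mol away, inside the margin; if the 9.3 kcal/mol is left out, the gap comes to 10.6 kcal/mol.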